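`N/[C:2](=[CH:7]/O)[CH2:9][C:3](=O)O`

Four carbon atoms make up the ring in which everything happens here: C2, C3, C9 and C7. Before any number is trusted, it is worth reading what the drawn structures alone say. The reactant is `N/[C:2](=[CH:7]/O)[CH2:9][C:3](=O)O`. C2 carries the amino group and is doubly bonded to C7, which carries a hydroxyl group. C2 is also joined to the methylene carbon C9, and C9 holds the carboxyl carbon C3. The product is `N[C:2]1([C:3](=O)O)[CH:7](O)[CH2:9]1`, a three-membered ring of carbon atoms. In it the carboxyl group stands on C2, next to the amino group.

What must change is then plain. C2-C3 forms. C7-C9 forms, and this closes the small ring. C9-C3 breaks, so the carboxyl group leaves the methylene carbon. C2-C7 drops to a single bond. The carboxyl group moves from one carbon to its neighbour while the ring closes.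

The drawing leaves several things open. Do the three bonds change as one event or in a sequence? Where on the path does the transition state lie? How high is the climb? A sceptic needs a yardstick for each answer. For the bonds, by bond order is meant the Wiberg bond order in the IAO basis. For the energies, what follows is electronic energy at B3LYP-D3(BJ)/def2-SVP in the gas phase wherever nothing else is named, with each barrier counted from the minimum at the reactant end of the path.

The place to look at the start is the carboxyl carbon, which stands between its old partner and its new one. How close is it to each, and what has been paid by then? In the calculation, at 2% of the stretch of the path in which the bonds change the electronic energy at B3LYP-D3(BJ)/def2-SVP in the gas phase is 32.9 kcal/mol above the minimum at the reactant end of the path, with C2-C3 at 1.95 Å (bond order 0.21), C7-C9 at 2.41 Å (0.02), C9-C3 at 1.45 Å (1.01).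

The next thing to know is the sequence, and three separate marks answer it. For the bond to the new partner, C2-C3 is half changed at 19% of the stretch of the path in which the bonds change. For the ring closure, C7-C9 is half changed at 46% of that stretch. For the bond to the old partner, C9-C3 is half changed at 81% of that stretch. On the two new bonds, along the path C2-C3 changes before C7-C9. As for the remaining pair, along the path C9-C3 lags behind C7-C9. Is there a resting place on the way? According to the computed profile, the path runs in two stages through a single transition state, with no minimum between them.

Now the summit. What do the three distances look like there? The optimised saddle point answers: at 39% of the stretch of the path in which the bonds change the electronic energy at B3LYP-D3(BJ)/def2-SVP in the gas phase is 70.0 kcal/mol above the minimum at the reactant end of the path, with C2-C3 at 1.60 Å (bond order 0.75), C7-C9 at 2.15 Å (0.38), C9-C3 at 1.54 Å (0.86).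

The height of the climb needs a second opinion. The path's own top corresponds to a 70.0 kcal/mol barrier in electronic energy above the minimum at the reactant end of the path at B3LYP-D3(BJ)/def2-SVP in the gas phase. A single-point energy on the same geometries yields a 70.0 kcal/mol barrier in electronic energy above the minimum at the reactant end of the path at ωB97M-V/def2-TZVP//B3LYP-D3(BJ)/def2-SVP in the gas phase.

What remains is the product end. The bond to watch there is the old link between the methylene carbon and the carboxyl carbon, beside the two new bonds. The computed path shows that at 99% of the stretch of the path in which the bonds change the electronic energy at B3LYP-D3(BJ)/def2-SVP in the gas phase is 38.2 kcal/mol above the minimum at the reactant end of the path, with C2-C3 at 1.46 Å (bond order 1.02), C7-C9 at 1.49 Å (0.97), C9-C3 at 2.11 Å (0.20).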